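Let us put the step on the board and read it from left to right: `C(C[C@](C=C)(C)O)/C=C(/CC[C@@H](C(C)([OH:8])C)O)C.[n+:9]1([C:2](=O)C)ccc(cc1)N(C)C.CC(C([O-:7])=O)C>>[C:2](C)([O:8]C(C)([C@H](CC/C(=C/CC[C@](C)(O)C=C)C)O)C)=O.C(C(C)C)([OH:7])=O.CN(c1cc[n:9]cc1)C`

The forecaster pictured the isobutyrate pressed against the cationic acetyl dimethylaminopyridinium as a tight ion pair. That attraction should be strong in the gas phase with nothing to screen it. The forecaster argued that neutralising the carboxylate at the transition state would disperse its charge and give up part of that stabilisation. This loss should raise the barrier above what the electrophilicity of the acyl cation alone would suggest. The two methyl groups and the chain carbon on the carbinol carbon should add a further cost to the approach of O8 to C2. The dimethylamino group was thought to stabilise the pyridinium and make it a less reactive acyl donor. The forecaster concluded with one figure for the barrier. Then came the geometry of the saddle point. The forecaster judged the tertiary alcohol a poor nucleophile until substantial proton transfer had occurred. The forecaster reasoned that O8-H8 should therefore be clearly stretched at the saddle point. The forming O8-C2 bond should be substantial but longer than a normal single bond.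

We leave the forecast there and go back to the drawing. Of the three hydroxyl groups of the substrate, O8 is the one on the carbon bearing two methyl groups. C2 is the acetyl carbon bonded to N9 of the ring, and O7 belongs to the isobutyrate. Across the arrow, O8-C2 forms and H8-O7 forms, while C2-N9 breaks and O8-H8 breaks.

As drawn, the step is an acyl transfer from an acyl pyridinium ion to an alcohol, with a carboxylate taking the proton.

The source of the geometries and energies is OrbMol v2, a neural network potential. The potential was fitted to ωB97M-V with def2-TZVPD. Each electronic energy carries a correction from a small network taught on like steps at the potential's target DFT level. The zero is the path's first minimum, in gas-phase electronic energy; in that minimum the molecules lie together as a single complex.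

So, how high is this step? The calculation arrives at a barrier of 12.3 kcal/mol. The blind guess of 16.0 kcal/mol for the barrier was 3.7 kcal/mol too high. For the step as a whole we have a reaction energy of -13.9 kcal/mol from start to end of the path, with the products together as one complex. The start is one located arrangement of the partners, in one conformer, which need not be the lowest.

Now we turn to the bonds themselves. Wiberg bond orders are those of GFN2-xTB. At the transition state, the bonds to C2 show a bond order of 0.38 for O8-C2 in the transition structure and a bond order of 0.81 for C2-N9. The bonds to H8 show a bond order of 0.48 for H8-O7 and a bond order of 0.35 for O8-H8.

Let us write the distances beside them, beginning with the leaving nitrogen. The reactants have C2-N9 of length 1.46 Å at the reactant end of the path, and the saddle point has C2-N9 at 1.54 Å at the saddle point. On the carboxylate side, the transition state has H8-O7 of length 1.16 Å at the saddle point, and the product has H8-O7 measuring 0.98 Å in the path's last minimum.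

Next on the board is the bond between the alcohol and the acetyl group. The product has O8-C2 of length 1.36 Å at the path's product end, and the saddle point has O8-C2 measuring 1.91 Å at the saddle. The guess of 1.72 Å for O8-C2 was 0.19 Å too short.

That leaves the hydroxyl group. The reactants have O8-H8 at 1.00 Å at the reactant end of the path, and the transition state has O8-H8 measuring 1.26 Å at the saddle point. The forecast of 1.20 Å for O8-H8 turned out 0.06 Å too short. The electronic energies contain no zero-point energy, while a hydrogen moves in this step. At the end of this path the pyridine has left the carbon; a shallow tetrahedral adduct on the way is not ruled out at the reference level.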